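`O=C1CC[N+:1](=[CH2:3])[N-:5]1.C1CC1[CH:9]=[CH2:7]>>O=C1CC[N:1]2[CH2:3][C@H:9](C3CC3)[CH2:7][N:5]12`

`O=C1CC[N+:1](=[CH2:3])[N-:5]1.CC(=O)N[CH:9]=[CH2:7]>>CC(=O)N[C@@H:9]1[CH2:3][N:1]2CCC(=O)[N:5]2[CH2:7]1`

The two reactions shown share their class: either one, taken from left to right as drawn, is a 1,3-dipolar cycloaddition of an azomethine imine to an alkene.

The one change between the two reactions is the group on C9: a cyclopropyl group in the cyclopropyl member, an acetamido group in the acetamido member. The left-hand side of each reaction holds two molecules. One, shared by both members, is a five-membered ring with a carbonyl group. Its ring nitrogen N1 bears a positive charge and a double bond to the methylene carbon C3, and the neighbouring ring nitrogen N5 bears a negative charge. The other molecule is an alkene, with C9 double-bonded to the terminal carbon C7. The right-hand side holds one uncharged molecule. C3-C9 and N5-C7 are the two new bonds. C3-N1 drops to a single bond, and C9-C7 drops to a single bond. The product has a second five-membered ring, fused to the first along the nitrogen-nitrogen bond. The changed group sits directly on C9, an atom whose bonds change, on both sides of the arrow. On the right, C9 is a ring carbon bonded to C3, C7, a hydrogen and that group. The cyclopropyl group is attached through one of its ring carbons, the acetamido group through its nitrogen.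

Right-hand side less left-hand side, taken between the separate, relaxed molecules of the two sides: that is either member's reaction energy; the four reaction energies are electronic energies, computed at B3LYP-D3(BJ)/def2-SVP; two reaction energies within 1.0 kcal/mol of each other are too close to call; otherwise the more negative one is named as the lower; the same structures, those optimised in the gas phase, are used in both media. In the gas phase the reaction energy of the cyclopropyl member is -41.8 kcal/mol and that of the acetamido member -39.1 kcal/mol: the cyclopropyl member is lower in reaction energy by 2.7 kcal/mol. Taken in a conductor-like polarizable continuum model of toluene, the reaction energy is -38.5 kcal/mol in the cyclopropyl member's case and -35.3 kcal/mol in the acetamido member's; the cyclopropyl member's reaction energy is the lower of the two, by 3.2 kcal/mol. Run the acetamido member's reaction forwards and the cyclopropyl member's backwards, on paper: the energy of that exchange is the acetamido member's reaction energy less the cyclopropyl member's. As the medium changes, the cyclopropyl member's reaction energy shifts by +3.3 kcal/mol, the acetamido member's by +3.8 kcal/mol; the difference was +2.7 kcal/mol and becomes +3.2 kcal/mol: a change of 0.5 kcal/mol. Within the class (113 counted pairs from 146 reactions), a pair's difference changes by a median of 0.5 kcal/mol, against 2.3 kcal/mol for a reaction energy alone, both as sizes; in eight pairs out of ten the change is 0.8 kcal/mol or less; ranking is possible in the gas phase for 82 pairs: in the conductor-like model of toluene the ranking comes out the same in 75, opposite in none, too close to call in 7; that count includes this pair. If the pair is a new one of this class, the difference in the gas phase is kept as the estimate in the conductor-like model of toluene, with 0.8 kcal/mol either way covering eight cases out of ten; in 75 of the 82 ranked pairs the lower member stays the same; the 0.5 kcal/mol of a difference compares with 2.3 kcal/mol for a reaction energy on its own: at least double; the 0.8 kcal/mol reflects how the differences scatter, not how accurate the continuum model is. In this pair the difference changes by 0.5 kcal/mol, within the rule's 0.8 kcal/mol; and the cyclopropyl member keeps the lower reaction energy from the gas phase to the conductor-like model of toluene.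

How often such an estimate holds was counted on some computed cases of the class; for further cases it may hold less often.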